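Which bonds change when this bicyclic molecule gives up carbon dioxide, and what remains of it?

Look at the two sides as drawn: `CO[C@@:11]12[CH:4]=[CH:8][C@@H:10]([C:3](=O)[O:5]1)[C:9](SC)=[CH:1]2>>CO[c:11]1[cH:4][cH:8][cH:10][c:9](SC)[cH:1]1.O=[C:3]=[O:5]`. The step drawn here, read from left to right, is a retro-Diels-Alder loss of carbon dioxide from the bicyclic adduct of a 2-pyrone and an alkyne.

Take the groups at the reacting atoms in the reactant. C11 carries a methoxy group as well as O5. C10 carries one hydrogen, and its neighbour C9 carries a methylthio group. C11 and C10 are the two bridgehead atoms: they are joined through a six-membered carbon ring and also through a two-atom bridge of O5 and C3, in which C3 bears a doubly bonded oxygen. The carbon ring holds two double bonds, C8-C4 and C9-C1.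

The product side has two molecules. One is a benzene ring bearing the methoxy and methylthio groups, with C1 between their two carbons. The other is carbon dioxide, made of C3, O5 and the carbonyl oxygen. Two bonds break, C10-C3 and C11-O5, and O5-C3 rises to a double bond. Atoms that are apart in the reactant stay apart in the products. The bonds C10-C8, C10-C9, C4-C11 and C11-C1, drawn single in the reactant, and C8-C4 and C9-C1, drawn double there, are the bonds of the benzene ring in the product.

All energies are electronic energies in the gas phase; a reaction energy is the difference between the separate, relaxed molecules of the two sides; both levels are run on one set of geometries, from B3LYP-D3(BJ)/def2-SVP.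

At B3LYP/def2-SVP this step's reaction energy is -49.9 kcal/mol; at B3LYP-D3(BJ)/def2-SVP it is -43.9 kcal/mol: the reaction energy shifts by +6.0 kcal/mol.

Among the 367 steps counted for this class, the median shift is +5.7 kcal/mol and eight of ten fall between +5.4 kcal/mol and +6.4 kcal/mol; this step is among those counted and lies inside that span.

Given a further step of the class, the class's rule gives that step's reaction energy at B3LYP-D3(BJ)/def2-SVP as the one at B3LYP/def2-SVP plus 5.7 kcal/mol, allowing 0.7 kcal/mol (how far that span reaches from its median); the margin is on the shift between the two levels alone, not on how accurate either level is.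

On this step: -49.9 kcal/mol plus 5.7 kcal/mol gives -44.2 kcal/mol, against -43.9 kcal/mol at B3LYP-D3(BJ)/def2-SVP; the difference, 0.3 kcal/mol, is inside the margin.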